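In `C=CC[N:2]=[N+:9]=[N-:3].C[C:1]([N+](=O)[O-])=[CH2:4]>>C=CC[N:2]1[N:9]=[N:3][C@:1](C)([N+](=O)[O-])[CH2:4]1`, an allyl group sits on N2, one end of the azide, while a methyl group and a nitro group sit on C1 of the alkene, whose other end, C4, is a methylene carbon. As drawn, from left to right, this step is a 1,3-dipolar cycloaddition of an azide to an alkene. On the left stand two separate molecules. The azide is a chain of three nitrogen atoms, N2, N9 and N3, with a positive formal charge on N9 and a negative one on the terminal atom N3. The alkene is a propene whose central carbon C1 carries the nitro group, and its carbon-carbon double bond joins C1 to C4. On the right stands one molecule, a five-membered ring of three nitrogen atoms and two carbon atoms. Two bonds are new in it: N2-C4 joins the allyl-bearing nitrogen to the methylene carbon, and N3-C1 joins the terminal nitrogen to the carbon with the methyl and nitro groups. No bond breaks as drawn, and C4-C1 and N2-N9 each drop to a single bond. The formal charges on N9 and N3 are absent from the product, where the ring's one double bond lies between these two atoms. C1 carries four different groups in the product, methyl, nitro, N3 and C4, and the drawing gives it one configuration. Electronic energies in the gas phase are used throughout; each reaction energy is taken between the separate, relaxed molecules of the two sides; the two levels differ in how the energy is computed, not in the structures: the geometries are those of B3LYP-D3(BJ)/def2-SVP. The reaction energy of this step is -29.7 kcal/mol at B3LYP-D3(BJ)/def2-SVP, -21.4 kcal/mol at B3LYP-D3(BJ)/def2-TZVP, a shift of +8.3 kcal/mol. Among the 636 steps counted for this class, the median shift is +6.8 kcal/mol and eight of ten fall between +6.1 kcal/mol and +8.1 kcal/mol; this step, one of those counted, lies over that span. For a further step in this class, its reaction energy at B3LYP-D3(BJ)/def2-SVP plus 6.8 kcal/mol stands for the one at B3LYP-D3(BJ)/def2-TZVP, allowing 1.3 kcal/mol, as far as that span reaches from the median; what the margin covers is the shift's spread among the counted steps, not the error of either level. On this step: -29.7 kcal/mol plus 6.8 kcal/mol gives -22.9 kcal/mol; the calculation at B3LYP-D3(BJ)/def2-TZVP has -21.4 kcal/mol; the difference, 1.5 kcal/mol, is outside the margin. B3LYP-D3(BJ)/def2-TZVP puts this step's reaction energy too high: on the same geometries ωB97M-V/def2-TZVP gives -31.1 kcal/mol.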